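Which bonds change in the step `C[Se@:5](=[O:4])[C@:6]1(c2c(F)c(F)c(F)c(F)c2F)CCC[CH2:3]1>>C[Se:5][OH:4].Fc1c(F)c(F)c([C:6]2=[CH:3]CCC2)c(F)c1F`, and what sits at its reacting atoms?

The reacting atoms form a ring of five atoms: O4, Se5, C6, C3 and H3. The step drawn here, read from left to right, is a selenoxide syn elimination.

The left side is one molecule, a selenoxide built on a cyclopentane ring. Se5 carries a methyl group and a doubly bonded O4, and it is attached to the ring at C6. C6 holds no hydrogen; its other substituent is a pentafluorophenyl group, a benzene ring with fluorine on all five free positions. C3 is the ring methylene next to C6, and H3 is one of its two hydrogens. Se5 is drawn with a defined configuration; C6 has a stereo mark only because the atom labels tell its two identical ring branches apart.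

The right side is two molecules. One is methaneselenenic acid, which holds the methyl group, Se5, O4 and H3. The other is a cyclopentene with the pentafluorophenyl group on its alkene carbon C6, and C3 is the second alkene carbon, with one hydrogen. Se5 is not a stereocentre on this side.

The new bond is H3-O4. H3-C3 breaks, and C6-Se5 breaks. C3-C6 rises to a double bond, and Se5-O4 drops to a single bond. The two breaking bonds end at the adjacent carbons C3 and C6.

A reaction energy here is the product side's energy less the reactant side's, taken between the separate, relaxed molecules of the two sides; in this class one molecule becomes two; the geometries, the harmonic frequencies and the energies all come from one level, B3LYP-D3(BJ)/def2-SVP in the gas phase. This step's reaction energy is -1.9 kcal/mol in electronic energy and -4.2 kcal/mol with zero-point energy: a correction of -2.3 kcal/mol. The correction is a change in zero-point energy, the energy that every vibration keeps even at absolute zero: where one molecule splits, some of its vibrations turn into translation and rotation of the two parts, which takes from the product side's zero-point energy. Over all 8,144 computed steps in which one molecule becomes two, whatever their class, none larger than 24 non-hydrogen atoms, the median correction is -3.8 kcal/mol, four in five from -5.0 kcal/mol to -2.4 kcal/mol; for any such step of a class not counted here: take 3.8 kcal/mol off its electronic reaction energy; margin 1.4 kcal/mol. Set apart as this class, 106 counted steps show a median correction of -2.3 kcal/mol, with -2.7 kcal/mol to -1.9 kcal/mol for four in five; the step told here stands inside that range. To estimate the reaction energy with zero-point energy of a further step of this class, take 2.3 kcal/mol off its electronic reaction energy and allow 0.4 kcal/mol, as far as that range reaches from the median; both margins are on the correction between the two kinds of energy, neither on the level's own error. On this step, by the count of molecules alone, -1.9 kcal/mol less 3.8 kcal/mol gives -5.7 kcal/mol, 1.5 kcal/mol from the computed -4.2 kcal/mol: outside the count's margin of 1.4 kcal/mol. The class's rule on this step: -1.9 kcal/mol less 2.3 kcal/mol gives -4.2 kcal/mol, which is the computed value to the tenth; of the two the class's rule lands nearer.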